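I begin with the two drawn reactants, `C[C:3](=[O:1])O` and `[H]/N=[C:5](\C)[C:9]#C`. C3 is the carbonyl carbon of the acid. It bears a methyl group, a hydroxyl group and the doubly bonded O1. C5 is the imine carbon. It bears a methyl group, the doubly bonded nitrogen and the ethynyl carbon C9. The product is one molecule, `[H]/N=C(\C)O[C@@](C)(O)C#C`.

Now the bonds. C3-C9 forms. O1-C5 forms. C5-C9 breaks. In the drawings C3-O1 drops to a single bond. The ethynyl group sits on C5 in the reactant and on C3 in the product, and O1 bridges C3 and C5 there. The reacting atoms O1, C3, C9 and C5 make a ring of four atoms at the transition state.

What would one expect from the structures alone? The forecaster reasoned that a four-membered arrangement gets no good orbital help. It reasoned that a strong carbon-carbon bond must be given up, so the barrier should be high. The forecaster thought that the ethynyl carbon could carry negative charge and would migrate comparatively well. The forecaster argued that the imine carbon should readily accept an oxygen lone pair. It therefore expected the oxygen bond to C5 to be close to made at the saddle point, and it expected the new carbon-carbon contact to be long there. In bond order, the forecaster pictured the oxygen bond as the further along of the two forming bonds.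

The RGD1 data set reports no path followed from this saddle point at a DFT level; it assigned the saddle point to this reaction with a trained classifier. The saddle point and the energies are the set's: electronic energies at B3LYP-D3/TZVP in the gas phase, each side as the set optimised it, each molecule on its own. Ours, at B3LYP-D3(BJ)/def2-SVP on the set's geometries, are the bond orders (Wiberg, IAO basis) and the IAO charges.

How long are the three bonds in the ring? The optimised saddle point has C3-C9 at 1.88 Å and O1-C5 at 1.89 Å and C5-C9 at 1.92 Å at the transition state. For the new carbon-carbon bond, the forecast of 2.00 Å for C3-C9 was 0.12 Å too long, which counts as a hit. The forecast of 1.50 Å for O1-C5 was 0.39 Å too short.

How far has each bond come? In shares of change, C3-C9 has made 49% of its change in bond order, and O1-C5 has made 33% of its change in bond order. For the breaking bond, C5-C9 has made 60% of its change in bond order. I note that the bond order of C3-C9 at the transition state, 0.48, is larger than that of O1-C5, 0.36. On the two forming bonds, the blind forecast that O1-C5 would be further along than C3-C9 at the transition state does not hold: at the transition state, O1-C5 is less advanced than C3-C9. The carbonyl bond shows a bond order of 1.24 for C3-O1 at the transition state. Where does the saddle point sit between the two sides? The three forming and breaking bonds have made 47% of their change in bond order on average, and this is a central transition state.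

Now the height. The calculation gives a 69.7 kcal/mol barrier above the separate reactants. Concerning that height, the blind forecast of 70.0 kcal/mol for the barrier was 0.3 kcal/mol too high, which counts as a hit. The two sides compare through a reaction energy that comes to -3.5 kcal/mol. The way back faces a reverse barrier of 73.2 kcal/mol above the product.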